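Student: Which bonds change in `C=[CH:1]C.[H]/N=[C:3](\N)[N:8](C)C>>C[NH:8]C.[H]/N=[C:3](\N)[C:1](=C)C`, and how far does its barrier depend on the kind of calculation?

Tutor: Two bonds have to be made, C3-C1 and N8-H1, and two have to be broken, C1-H1 and N8-C3. A carbon-carbon bond forms, a hydrogen-nitrogen bond forms, a carbon-hydrogen bond breaks and a carbon-nitrogen bond breaks: this pattern the step shares with the other members of its class, steps that start from two molecules, all from a public data set, all recomputed alike. Membership goes by the changing bonds and by which of them share an atom, not by what else the molecules bear; the largest member has 10 non-hydrogen atoms.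

Take the two molecules one at a time. The one on the left is propene. Its central carbon, C1, is an alkene carbon: it carries the methylene end through a double bond, a methyl group, and H1, the one hydrogen on that carbon. The partner is a guanidine, and its central carbon, C3, is bonded to three nitrogens: an imine nitrogen with a hydrogen of its own, joined through a double bond; an amino group; and N8. N8 is bonded to three carbons, namely C3 and two methyl groups. At the saddle point the reacting atoms C1, H1, N8 and C3 make up a ring of four atoms. Two molecules come out of the step. One is dimethylamine, whose N8 now bears the former H1 and its two methyl groups. The other is an amidine, whose C3 now bears C1 in the place of N8, and C1 bears C3 in the place of H1.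

Geometries from B3LYP-D3(BJ)/def2-SVP; on them electronic energies in the gas phase, barriers from the separated molecules. 68.6 kcal/mol at B3LYP-D3(BJ)/def2-SVP, 71.9 kcal/mol at ωB97M-V/def2-TZVP: this step's barrier moves by +3.3 kcal/mol between the two. The class's own record, 130 steps computed alike: a median move of +4.6 kcal/mol, eight of ten from +3.1 kcal/mol to +6.4 kcal/mol: this step lies inside that span. What carries over to a next step computed alike is the barrier at B3LYP-D3(BJ)/def2-SVP plus the class's median, with an allowance of 1.8 kcal/mol, as an estimate of the barrier at ωB97M-V/def2-TZVP: of the steps counted, eight of ten or more bear that out. This step's own barriers, 68.6 kcal/mol at B3LYP-D3(BJ)/def2-SVP and 71.9 kcal/mol at ωB97M-V/def2-TZVP, differ by 3.3 kcal/mol; the class's median added gives a sum of 73.2 kcal/mol, 1.3 kcal/mol away: within the allowance. This step is one of the 130 steps counted.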